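`C[CH2:7][OH:5].N#Cc1cccc([N:6]=[CH2:9])c1`

Notes for later, this step. C7 bears a methyl group, O5 and H7, and O5 bears H5. On the other partner N6 sits straight on the aromatic ring, with a cyano group meta to it, and C9 is a methylene end doubly bonded to N6. Drawn out: `C[CH2:7][OH:5].N#Cc1cccc([N:6]=[CH2:9])c1>>C[CH:7]=[O:5].N#Cc1cccc([NH:6][CH3:9])c1`. The step drawn here, read from left to right, is an uncatalysed transfer of two hydrogens from an alcohol to an imine. H7-C7 and O5-H5 break, H7-C9 and H5-N6 form, C7-O5 rises to a double bond and C9-N6 drops to a single bond.

The forecaster reasoned that both hydrogens would move at once through a polarized ring with considerable charge separation. It reasoned that this would be intrinsically demanding for two neutral molecules. The forecaster thought the methyl on C7 would make H7 a little easier to give up. It judged that the cyano group would make C9 more electrophilic toward the incoming hydride, but that it would also make N6 a weaker base for H5. The forecaster concluded that the two effects would partly cancel. The forecaster reasoned that hydrogenating the carbon-nitrogen double bond would release more energy than dehydrogenating the alcohol would cost. It thought the imine would lose some conjugation with the ring on reduction, and it thought the amine would regain a lone-pair interaction with the ring. The step should be mildly downhill overall.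

Now for actual energies. From here on, energies are given in electronic energy at ωB97M-V/def2-TZVP//B3LYP-D3(BJ)/def2-SVP in the gas phase and a barrier is counted from the separated molecules, unless something else is named. The saddle point carries a 27.0 kcal/mol barrier above the separated molecules, in electronic energy at ωB97M-V/def2-TZVP//B3LYP-D3(BJ)/def2-SVP in the gas phase. As for how high the climb is, the blind forecast of 37.0 kcal/mol for the barrier in electronic energy above the separated molecules at ωB97M-V/def2-TZVP//B3LYP-D3(BJ)/def2-SVP in the gas phase lies 10.0 kcal/mol over the calculated value.

Next, the starting point of the count. The two partners can also sit together as a complex, and that minimum is a second place to start. Taken from there, the same saddle point has a 33.9 kcal/mol barrier above the complex of the two partners, in electronic energy at ωB97M-V/def2-TZVP//B3LYP-D3(BJ)/def2-SVP in the gas phase. I also want the gap between the two zeros on the level of the geometries. Counted from the complex of the two partners the barrier in electronic energy at B3LYP-D3(BJ)/def2-SVP in the gas phase is 11.9 kcal/mol higher than counted from the separated molecules. The depth of the complex is no sharp number here: in a double-zeta basis close partners borrow each other's basis functions, and that lowers both the complex and the transition state by a few kcal/mol against the separated molecules.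

Next question: what becomes of the barrier when the method changes and the geometries stay put? On the geometries optimised at B3LYP-D3(BJ)/def2-SVP, the saddle point's and those of the minima on both sides, the barrier in electronic energy above the separated molecules in the gas phase comes to 15.7 kcal/mol at B3LYP-D3(BJ)/def2-SVP, 24.0 kcal/mol at M06-2X/6-31G(d), 13.8 kcal/mol at PBE0-D3(BJ)/def2-SVP, 25.1 kcal/mol at ωB97X-D/6-311+G(d,p) and 27.0 kcal/mol at ωB97M-V/def2-TZVP. Now the shifts, one at a time, starting with this one: going from B3LYP-D3(BJ)/def2-SVP to M06-2X/6-31G(d)//B3LYP-D3(BJ)/def2-SVP, in electronic energy in the gas phase, raises the barrier, counted from the separated molecules, by 8.3 kcal/mol. Then, going from B3LYP-D3(BJ)/def2-SVP to ωB97X-D/6-311+G(d,p)//B3LYP-D3(BJ)/def2-SVP, in electronic energy in the gas phase, raises the barrier, counted from the separated molecules, by 9.4 kcal/mol. For the third, going from B3LYP-D3(BJ)/def2-SVP to PBE0-D3(BJ)/def2-SVP//B3LYP-D3(BJ)/def2-SVP, in electronic energy in the gas phase, lowers the barrier, counted from the separated molecules, by 1.9 kcal/mol.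

The medium comes last. The barrier, counted from the separated molecules, rises by 1.8 kcal/mol on the way from the gas phase into a conductor-like polarizable continuum model of acetonitrile, at B3LYP-D3(BJ)/def2-SVP, in electronic energy. With the second model of that solvent, the barrier, counted from the separated molecules, moves by 1.0 kcal/mol on the way from the gas phase into the SMD (solvation model based on density) continuum model of acetonitrile, at B3LYP-D3(BJ)/def2-SVP, in electronic energy: the two values count as about the same. In the other solvent, the barrier, counted from the separated molecules, rises by 1.1 kcal/mol on the way from the gas phase into a conductor-like polarizable continuum model of toluene, at B3LYP-D3(BJ)/def2-SVP, in electronic energy. And with its second model, the barrier, counted from the separated molecules, moves by 0.4 kcal/mol on the way from the gas phase into the SMD (solvation model based on density) continuum model of toluene, at B3LYP-D3(BJ)/def2-SVP, in electronic energy: the two values count as about the same.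

Finally, where the step leads. The calculation finds a reaction energy that comes to -13.0 kcal/mol between the separate, relaxed molecules of the two sides, in electronic energy at ωB97M-V/def2-TZVP//B3LYP-D3(BJ)/def2-SVP in the gas phase. The blind forecast of -6.0 kcal/mol for the reaction energy in electronic energy between the separate, relaxed molecules of the two sides at ωB97M-V/def2-TZVP//B3LYP-D3(BJ)/def2-SVP in the gas phase lies 7.0 kcal/mol over the calculated value. The path shows a reaction energy that comes to -13.0 kcal/mol between the minima at the two ends of the path, in electronic energy at ωB97M-V/def2-TZVP//B3LYP-D3(BJ)/def2-SVP in the gas phase. The geometries' own method has a reaction energy that comes to -14.0 kcal/mol between the minima at the two ends of the path, in electronic energy at B3LYP-D3(BJ)/def2-SVP in the gas phase.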